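At the reactant end of the path stand two partners, a sulfine and a terminal alkyne, and the step is drawn as `CC(C)/[CH:4]=[S+:9]/[O-:6].c1ccc(C[C:7]#[CH:1])nc1>>CC(C)[C@H:4]1[S:9][O:6][C:7](Cc2ccccn2)=[CH:1]1`. The step drawn here, read from left to right, is a 1,3-dipolar cycloaddition of a sulfine (a thiocarbonyl oxide) to an alkyne. In the sulfine, C4 carries a hydrogen and an isopropyl group and is double-bonded to S9, and S9 is bonded to O6. The formal charges are drawn as positive on S9 and negative on O6. In the alkyne, C1 carries the terminal hydrogen and is triple-bonded to C7, and C7 carries a methylene group that links it to a pyridine ring at the carbon next to the ring nitrogen. Two bonds form: C4-C1 and O6-C7. C4-S9 drops to a single bond, and C1-C7 is drawn as a double bond on the product side. The product drawn holds a ring of five atoms, and round it the sequence runs C4, S9, O6, C7, C1. It bears no formal charge. The isopropyl group stays on C4, and the methylene group stays on C7.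

The charges are IAO charges and the bond orders are of Wiberg's kind, in the IAO basis. Energies are given in electronic energy at B3LYP-D3(BJ)/def2-SVP in the gas phase, unless something else is named, and a barrier is counted from the complex of the two partners. Two atom pairs carry the reaction, C4 with C1 and O6 with C7, and in the calculation at 3% of the stretch of the path in which the bonds change the electronic energy at B3LYP-D3(BJ)/def2-SVP in the gas phase is 8.8 kcal/mol above the complex of the two partners, with C4-C1 at 2.54 Å (bond order 0.07), O6-C7 at 2.69 Å (0.05).

Where does the transition state lie? The transition state lies at 34% of the stretch of the path in which the bonds change. How high does it stand? The optimised saddle point has a barrier in electronic energy above the complex of the two partners at B3LYP-D3(BJ)/def2-SVP in the gas phase that comes to 16.4 kcal/mol. Beside it stands a barrier in electronic energy above the complex of the two partners at ωB97M-V/def2-TZVP//B3LYP-D3(BJ)/def2-SVP in the gas phase that comes to 24.3 kcal/mol. How far have the changes of the bonds come at that point? Judged by how far the bond changes have come at the transition state, 30% on average (under 40% early, over 60% late), the transition state is early; the per cent of the stretch says where it lies on the way, which is another measure. Which of the two new bonds, C4-C1 or O6-C7, has come further there? At the transition state, O6-C7 is less advanced than C4-C1. Do C4-C1 and O6-C7 change together or one after the other? Along the path C4-C1 changes before O6-C7. At which points of the stretch does each bond reach the middle of its change? C4-C1 reaches half of its change at 40% of the stretch of the path in which the bonds change, and O6-C7 reaches half of its change at 60% of that stretch. The path runs in one stage.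

Then the bonds to read are again C4-C1 and O6-C7. At 98% of the stretch of the path in which the bonds change the electronic energy at B3LYP-D3(BJ)/def2-SVP in the gas phase is 44.4 kcal/mol below the complex of the two partners, with C4-C1 at 1.55 Å (bond order 0.99), O6-C7 at 1.47 Å (0.96). The point at 98% of that stretch is not the path's end: its energy stands 15.8 kcal/mol above the minimum at the product end of the path. The step comes with a reaction energy in electronic energy between the minima at the two ends of the path at B3LYP-D3(BJ)/def2-SVP in the gas phase that comes to -60.2 kcal/mol. The def2-SVP basis is too small for the bonds of oxidised sulfur. This step's reaction energy is better taken from ωB97M-V/def2-TZVP, which on the same geometries gives -50.8 kcal/mol.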